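`C/[N+:9]([O-:4])=[CH:3]/c1ccc(Cl)cc1.FC(F)(F)OC[C:2]#[CH:6]`

The ring in which the bonds change has five atoms: C3, N9 and O4 from one molecule, C2 and C6 from the other, in the reaction `C/[N+:9]([O-:4])=[CH:3]/c1ccc(Cl)cc1.FC(F)(F)OC[C:2]#[CH:6]>>C[N:9]1[O:4][C:2](COC(F)(F)F)=[CH:6][C@@H:3]1c1ccc(Cl)cc1`.

The step drawn here, read from left to right, is a 1,3-dipolar cycloaddition of a nitrone to an alkyne.

The two reactants can be taken one at a time. In `C/[N+:9]([O-:4])=[CH:3]/c1ccc(Cl)cc1`, C3 carries one hydrogen and the chlorophenyl ring and is joined by a double bond to N9; N9 also carries a methyl group and O4, with a formal positive charge on N9 and a formal negative charge on O4. In `FC(F)(F)OC[C:2]#[CH:6]`, C2 and C6 are the two carbons of the triple bond: C6 is the terminal carbon with its hydrogen, and C2 carries a methylene group linked through oxygen to the trifluoromethyl group.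

The drawing of the product, `C[N:9]1[O:4][C:2](COC(F)(F)F)=[CH:6][C@@H:3]1c1ccc(Cl)cc1`, sets out what has to happen. C3-C6 and O4-C2 are the two new bonds. The terminal carbon C6 goes to C3, and the substituted carbon C2 goes to O4. C3-N9 drops to a single bond, and C6-C2 drops to a double bond. The product holds a five-membered ring of N9, O4, C2, C6 and C3, with the methyl group on N9, the chlorophenyl ring on C3 and the side chain on C2, and the formal charges of N9 and O4 are gone from the drawing.

The height and the place of the transition state are matters for the calculation. The setting, unless another is named: electronic energy, B3LYP-D3(BJ)/def2-SVP, the gas phase, with a barrier measured from the complex of the two partners. Bond orders are Wiberg bond orders in the IAO basis.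

Where does the transition state lie? The transition state lies at 42% of the stretch of the path in which the bonds change. The pairs to look at there are C3 with C6 and O4 with C2: 42% of the way along the stretch of the path in which the bonds change, the electronic energy at B3LYP-D3(BJ)/def2-SVP in the gas phase lies 16.8 kcal/mol above the complex of the two partners; C3-C6 measures 2.16 Å (bond order 0.36), O4-C2 measures 2.09 Å (0.31).

How high is the climb to the transition state? The calculation gives a 16.8 kcal/mol barrier in electronic energy above the complex of the two partners at B3LYP-D3(BJ)/def2-SVP in the gas phase, and beside it stands a 19.0 kcal/mol barrier in electronic energy above the complex of the two partners at ωB97M-V/def2-TZVP//B3LYP-D3(BJ)/def2-SVP in the gas phase.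

How far have the forming bonds C3-C6 and O4-C2 come at this point? Early or late is judged here by the bond orders: on average the two forming bonds have come 33% of their way at the transition state (early under 40%, late over 60%), which makes it early; the place on the way, in per cent of the stretch, is a second measure. Along the path the bonds change in one stage.

What do C3-C6 and O4-C2 look like beyond the transition state? 75% of the way along the stretch of the path in which the bonds change, the electronic energy at B3LYP-D3(BJ)/def2-SVP in the gas phase lies 2.3 kcal/mol below the complex of the two partners; C3-C6 measures 1.74 Å (bond order 0.82), O4-C2 measures 1.75 Å (0.73).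

From the point at 75% of that stretch the energy has 34.6 kcal/mol yet to fall to the minimum at the product end of the path. For the step as drawn, the calculation finds a reaction energy that comes to -36.9 kcal/mol in electronic energy between the minima at the two ends of the path at B3LYP-D3(BJ)/def2-SVP in the gas phase.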